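`CC(C)(C)[C:1]#[N+:2][N-:3]C.CO[CH:5]=[CH2:8]>>CO[C@H:5]1[C:1](C(C)(C)C)=[N:2][N:3](C)[CH2:8]1`

`CC(C)(C)[C:1]#[N+:2][N-:3]C.C[CH:5]=[CH2:8]>>CC(C)(C)[C:1]1=[N:2][N:3](C)[CH2:8][C@H:5]1C`

The two reactions shown share their class: either one, taken from left to right as drawn, is a 1,3-dipolar cycloaddition of a nitrile imine to an alkene.

The single change between the two structures is the group on C5 of the alkene: the methoxy member carries a methoxy group there, the methyl member a methyl group. On the left-hand side of each reaction stand two separate molecules. One is the nitrile imine, with a tert-butyl group on C1, a methyl group on N3, a formal positive charge on N2 and a formal negative charge on N3. The other is the alkene, with its double bond between C5 and C8, and C8 is the methylene end. On the right-hand side stands one molecule, with a ring of five atoms and no formal charges. In both members C1-C5 forms and N3-C8 forms. C5-C8 drops to a single bond. C1-N2, triple on the left-hand side, is a double bond on the right-hand side. The changed group sits directly on C5, an atom whose bonds change, on both sides. In the methoxy member its oxygen is the atom attached to C5, and its methyl carbon lies one atom further off. On the right-hand side C5 is a ring carbon bonded to C1 and C8, and it carries the changed group and one hydrogen.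

Two reaction energies within 1.0 kcal/mol of each other are too close to call; otherwise the more negative one is named as the lower; a reaction energy is, for both members, the difference between the separate, relaxed molecules of the two sides, left-hand side subtracted from right-hand side; the reaction energies compared are electronic ones, for the gas phase; the four numbers rest on the structures optimised at B3LYP-D3(BJ)/def2-SVP.

For the reaction energy at B3LYP-D3(BJ)/def2-SVP the calculation returns -60.9 kcal/mol for the methoxy member and -63.8 kcal/mol for the methyl member: the methyl member is lower in reaction energy by 2.9 kcal/mol.

At ωB97M-V/def2-TZVP, -65.8 kcal/mol is computed as the reaction energy of the methoxy member, -69.0 kcal/mol as that of the methyl member: a difference of 3.2 kcal/mol, and the methyl member lies lower.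

The difference, the methyl member's reaction energy less the methoxy member's, is what a formal exchange would cost or give: the methyl member's reaction forwards together with the methoxy member's backwards.

Putting ωB97M-V/def2-TZVP in place of B3LYP-D3(BJ)/def2-SVP shifts the methoxy member's reaction energy by -4.9 kcal/mol and the methyl member's by -5.2 kcal/mol; the difference reads -2.9 kcal/mol at B3LYP-D3(BJ)/def2-SVP and -3.2 kcal/mol at ωB97M-V/def2-TZVP and so changes by 0.3 kcal/mol.

From 213 reactions of this class 178 pairs were formed and counted: the median shift of a reaction energy is 5.2 kcal/mol in size, the median change of a difference 0.6 kcal/mol; eight in ten differences change by 1.0 kcal/mol or less; a lower member is named at B3LYP-D3(BJ)/def2-SVP in 123 pairs; at ωB97M-V/def2-TZVP that member stays lower in 103, gives way in 3, and the call is too close in 17; this pair was itself counted for the class.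

For a pair of the class that was not counted, the difference at ωB97M-V/def2-TZVP can be put equal to the one at B3LYP-D3(BJ)/def2-SVP, a rule that is off by 1.0 kcal/mol or less eight times out of ten; in 103 of the 123 ranked pairs the lower member stays the same; a difference changes by 0.6 kcal/mol in the median, a reaction energy on its own shifts by 5.2 kcal/mol: at least twice as much; agreement between the two settings is counted; the accuracy of either level is a separate matter.

Carried over unchanged, this pair's difference would be off by 0.3 kcal/mol, within the 1.0 kcal/mol allowed; the ranking is the same both times: the methyl member lies lower at B3LYP-D3(BJ)/def2-SVP and at ωB97M-V/def2-TZVP.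

How often such an estimate holds was counted on some computed cases of the class; for further cases it may hold less often.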